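`COC(=O)C[N:7]=[N+:3]=[N-:9].C/[CH:2]=[CH:8]/[N+](=O)[O-]`

Bonds to make: N7-C2 and N9-C8, in this step: `COC(=O)C[N:7]=[N+:3]=[N-:9].C/[CH:2]=[CH:8]/[N+](=O)[O-]>>COC(=O)C[N:7]1[N:3]=[N:9][C@H:8]([N+](=O)[O-])[C@H:2]1C`. Nothing is drawn as lost, and every atom of both reactants stays in the one product. N7-N3 drops to a single bond. C2-C8 drops to a single bond. N3-N9 is drawn double on both sides of the arrow. The step drawn here, read from left to right, is a 1,3-dipolar cycloaddition of an azide to an alkene.

Reading the atoms off the drawing: N7 is the azide nitrogen that carries the methylene of the ester side chain, N3 is the central nitrogen, and N9 is the terminal one. C2 carries the methyl group and C8 carries the nitro group. In the azide N3 has a formal plus charge and N9 a formal minus charge; in the product both are neutral. The ester group and the nitro group take no part in the drawn changes: no bond in either is made or broken. The methyl group on C2 and the methylene on N7 stay as they are too. The product ring has five atoms, three nitrogens and two carbons. N7 ends up bonded to N3, C2 and the methylene carbon, N9 to N3 and C8. C2 and C8 become stereocentres as drawn. That leaves five atoms in play, N7, N3, N9, C8 and C2, and they form the ring of the transition state.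

Note to self: by bond order is meant the Wiberg bond order in the IAO basis, by charge the IAO charge. What follows is electronic energy at B3LYP-D3(BJ)/def2-SVP in the gas phase, with each barrier counted from the complex of the two partners, wherever nothing else is named. The path runs in one stage.

Take N7-C2 and N9-C8 at a point on the climb: once 26% of the stretch of the path in which the bonds change lies behind, the electronic energy at B3LYP-D3(BJ)/def2-SVP in the gas phase has come to 15.0 kcal/mol above the complex of the two partners; N7-C2 measures 2.21 Å (bond order 0.20), N9-C8 measures 2.44 Å (0.13). Where does the transition state lie? The transition state lies at 44% of the stretch of the path in which the bonds change. What do N7-C2 and N9-C8 look like at that saddle point? Once 44% of the stretch of the path in which the bonds change lies behind, the electronic energy at B3LYP-D3(BJ)/def2-SVP in the gas phase has come to 18.2 kcal/mol above the complex of the two partners; N7-C2 measures 2.02 Å (bond order 0.41), N9-C8 measures 2.24 Å (0.30). How far have the two forming bonds come by that point? The two forming bonds have made 36% of their change in bond order at the transition state, on average: by that measure (under 40% early, over 60% late) it is early; where it lies on the way, in per cent of the stretch, is another measure. How high is the transition state? Computed, it carries an 18.2 kcal/mol barrier at B3LYP-D3(BJ)/def2-SVP in the gas phase, in electronic energy, above the complex of the two partners. Right beside it stands a 21.2 kcal/mol barrier at ωB97M-V/def2-TZVP//B3LYP-D3(BJ)/def2-SVP in the gas phase, in electronic energy, above the complex of the two partners.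

On the other side of the transition state, look at N7-C2 and N9-C8 once more: once 99% of the stretch of the path in which the bonds change lies behind, the electronic energy at B3LYP-D3(BJ)/def2-SVP in the gas phase has come to 12.3 kcal/mol below the complex of the two partners; N7-C2 measures 1.51 Å (bond order 0.92), N9-C8 measures 1.60 Å (0.91). The path goes on beyond the point at 99% of that stretch: the energy there is still 4.5 kcal/mol above the minimum at the product end of the path. For the step as drawn, the calculation gives a -16.8 kcal/mol reaction energy at B3LYP-D3(BJ)/def2-SVP in the gas phase, in electronic energy, between the minima at the two ends of the path.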